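How high is the barrier for turning this amide? Begin with the drawing: `CC1([C@H]([C@H](N2C(=O)CCC2)c2c(O1)[cH:7][c:3]([NH:1][C:6](=[O:5])[CH3:2])c(c2)[N+](=O)[O-])O)C`

A neural network potential named OrbMol v2 supplied both energies and geometries.

What do you see? A benzene ring is fused to a six-membered ring holding one oxygen. Going round that ring from the oxygen, you meet a carbon with two methyl groups, then a carbon with a hydroxyl group, then a carbon carrying a five-membered ring amide through its nitrogen. On the benzene ring, C3 holds N1, with a nitro group on the ring carbon to one side and C7, with its single hydrogen, on the other. N1 also bears H1 and C6, and C6 bears the carbonyl oxygen O5 and the methyl carbon C2. The part that moves is C6-N1.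

The motion is a turn about the bond from carbon to nitrogen in an N-aryl amide.

Which neighbour of N1 faces O5 at each end? The side of O5 is held by C3 in the starting form and by H1 in the final form. The dihedral angle O5-C6-N1-H1 moves from about 180° through 77° at the top of the barrier to about 15°. The torsion O5-C6-N1-C3 reads -76° at the top of the barrier, against about 0° in the starting form and about 180° in the final form. At the top of the barrier C3 and H1 straddle the carbonyl plane and lean toward O5.

Does the axis stretch on the way up? C6-N1 goes from 1.38 Å through 1.44 Å at the top of the barrier to 1.39 Å. And its neighbours? At the top of the barrier C6-O5 is 1.20 Å; it is 1.21 Å in the starting form and 1.21 Å in the final form. At the top of the barrier C6-C2 measures 1.50 Å; it is 1.51 Å in the starting form and 1.51 Å in the final form.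

Does N1 keep its three bonds in one plane? At the top of the barrier the total of the bond angles around N1 comes to about 355°; it is 360° in the starting form and 359° in the final form.

Does the benzene ring hold still? N1-C3 turns as well on the way. At the top of the barrier the tilt about N1-C3, counted from flat, comes to about 15°; it is about 5° in the starting form and about 40° in the final form.

The potential was built to copy ωB97M-V with def2-TZVPD.

What does the whole motion cost you?

Energies are gas-phase electronic energy, counted from the first minimum.

The climb from the start takes a 14.3 kcal/mol barrier.

The barrier comes from one starting conformer.

The profile also gives 9.2 kcal/mol for the reverse step.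

Just one of the two ways over the top was computed.

Counted from the start, the final form is 5.1 kcal/mol higher.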